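Bonds to make and break in `CC(C)C/[C:3]([CH:5]=[CH2:1])=[CH:4]/[C:7](C)=[C:2]=O>>CC(C)C[C:3]1=[CH:5][CH2:1][C:2](=O)[C:7](C)=[CH:4]1`: C2-C1 forms; C2-C7, C4-C3 and C5-C1 each drops to a single bond, and C7-C4 and C3-C5 each rises to a double bond. The step drawn here, read from left to right, is a six-electron ring closure of a dienylketene to a cyclohexa-2,4-dienone. In the open-chain reactant `[CH2:1]=[CH:5]/[C:3](=[CH:4]\[C:7](C)=[C:2]=O)CC(C)C`, C2 is the ketene carbon, doubly bonded both to the oxygen and to C7. C7 bears a methyl group and is singly bonded to C4, which carries one hydrogen and a double bond to C3. C3 bears the isobutyl group and the vinyl group, in which C5 carries one hydrogen and C1 is the methylene end. The two chain ends that meet are C2 and C1, and C1 carries two hydrogens and no other group. New in the product `C[C:7]1=[CH:4][C:3](CC(C)C)=[CH:5][CH2:1][C:2]1=O` is a six-membered carbon ring, closed by C2-C1: C2 is now a ketone carbon and C1 a ring methylene between C2 and C5. Barriers from the reactant at its lowest located minimum, in electronic energy, in the gas phase, on geometries optimised at B3LYP-D3(BJ)/def2-SVP. This step's barrier is 10.3 kcal/mol at B3LYP-D3(BJ)/def2-SVP and 13.3 kcal/mol at ωB97M-V/def2-TZVP: it moves by +3.0 kcal/mol. Of its class 115 steps are computed alike: for them that move has a median of +2.8 kcal/mol, and eight of ten lie between +2.0 kcal/mol and +3.5 kcal/mol: this step lies inside that span. To estimate the barrier at ωB97M-V/def2-TZVP of a next step computed alike, take its barrier at B3LYP-D3(BJ)/def2-SVP, add the median of the class and keep 0.8 kcal/mol as allowance; eight of ten or more of the counted steps lay inside. If nothing is added, this step's barrier at B3LYP-D3(BJ)/def2-SVP is 3.0 kcal/mol off the one at ωB97M-V/def2-TZVP; with the median added the sum reads 13.1 kcal/mol and misses by 0.2 kcal/mol: within the allowance. The 115 steps counted include this step.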